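Reading the groups off the drawn step `C[C:3]#[N+:8][C-:7](c1cccnc1)[CH:5]=[CH2:9]>>C[C:3]1=[N:8][C:7](c2cccnc2)=[CH:5][CH2:9]1`: C3 carries a methyl group and is triple-bonded to N8. N8 bears the formal plus charge and stands between C3 and C7. C7 bears the formal minus charge and holds two groups besides N8: a pyridine ring, attached through a ring carbon beta to the ring nitrogen, and a vinyl group made of C5 and C9, with C9 as its methylene end. The step drawn here, read from left to right, is a 1,5-electrocyclisation of a C-vinyl nitrile ylide. In the reactant, C3, N8, C7, C5 and C9 make up an open chain with C3 and C9 as its two ends. C3-C9 forms, and this new bond closes the chain into a five-membered ring. C3-N8 drops from a triple to a double bond. C5-C9 drops to a single bond, and C7-C5 rises to a double bond. The product `C[C:3]1=[N:8][C:7](c2cccnc2)=[CH:5][CH2:9]1` is a neutral ring with no formal charges: C9 is now a ring methylene bonded to C3 and C5, and C3 bears the methyl group next to it. The two barriers told here count from the reactant at its lowest located minimum; in this class one molecule passes through the saddle point; all at B3LYP-D3(BJ)/def2-SVP in the gas phase, the geometries and harmonic frequencies too. The zero-point energy is the vibrational energy left at absolute zero; the saddle point's share less the starting point's is added to the electronic barrier. For this step the calculation gives 11.5 kcal/mol in electronic energy and 11.0 kcal/mol with zero-point energy: its correction is -0.5 kcal/mol. 73 of this class's steps give a median correction of -0.5 kcal/mol; their middle four fifths span -0.6 kcal/mol to -0.3 kcal/mol; the step told here lies inside that range. With 0.5 kcal/mol taken off, the electronic barrier met the barrier with zero-point energy within 0.2 kcal/mol in at least four of five counted steps; the same serves for a further step of the class. Here: 11.5 kcal/mol less 0.5 kcal/mol leaves 11.0 kcal/mol, against 11.0 kcal/mol computed: 0.0 kcal/mol apart, inside the margin.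

How often such an estimate holds was counted on some computed cases of the class; for further cases it may hold less often.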